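Which bonds change in the step `CC[S:6][O:5][CH2:2][C:8]#[CH:4]>>CC[S@@:6]([CH:4]=[C:8]=[CH2:2])=[O:5]`, and what barrier does the calculation give for it? An ethyl group sits on S6, and the one other neighbour of S6 in the reactant is O5. O5 is bonded to C2, a methylene carbon with two hydrogens. C2 is bonded to C8, which bears no hydrogen and is joined by a triple bond to C4, the terminal carbon with its single hydrogen. The five reacting atoms thus stand in an open chain, with hydrogen as the one substituent on the three carbons and the ethyl group as the one substituent on sulfur. As drawn, from left to right, this step is a [2,3]-sigmatropic rearrangement of a propargylic sulfenate to an allenyl sulfoxide. The bond that forms is C4-S6: the terminal carbon and the sulfur are two ends of the chain, unbonded in the reactant. The bond that breaks is C2-O5, the link between the methylene carbon and the oxygen. At the saddle point the reacting atoms form a ring of five atoms: S6, O5, C2, C8 and C4. O5-S6 rises to a double bond. C8-C2 rises to a double bond as well. C4-C8 is drawn as a triple bond in the reactant and as a double bond in the product. No hydrogen changes its carbon, and the ethyl group keeps its bond to sulfur. New in the product are a three-carbon chain with two double bonds meeting at C8, a methylene end at C2, and a sulfur drawn with a defined configuration that bears the ethyl group, the doubly bonded O5 and C4. Geometries from B3LYP-D3(BJ)/def2-SVP; on them electronic energies in the gas phase, barriers from the reactant at its lowest located minimum. This step's barrier reads 22.6 kcal/mol at B3LYP-D3(BJ)/def2-SVP and 17.2 kcal/mol at B3LYP-D3(BJ)/def2-TZVP, a move by -5.4 kcal/mol. Over 66 steps of the class, computed alike, that change has a median of -5.2 kcal/mol; its middle eight tenths run from -6.0 kcal/mol to -4.3 kcal/mol: this step lies inside that span. For a next step of this class computed alike: add the class's median to the barrier at B3LYP-D3(BJ)/def2-SVP and allow for 0.9 kcal/mol: in eight of ten or more of these steps the sum lay that near the barrier at B3LYP-D3(BJ)/def2-TZVP. This step's own sum, 17.4 kcal/mol, misses its barrier at B3LYP-D3(BJ)/def2-TZVP by 0.2 kcal/mol: within the allowance; with nothing added the two barriers lie 5.4 kcal/mol apart; this step is one of the 66 steps counted.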